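In `C[Si](C)(C)C[C:8]([CH:2]=[CH2:9])=[N+:5]=[N-:4]>>C[Si](C)(C)C[C:8]1=[CH:2][CH2:9][N:4]=[N:5]1`, the carbon C8 on the left carries three groups: a trimethylsilylmethyl group, the diazo nitrogens N5 and N4, and a vinyl group, with C2 bonded to C8 and the methylene carbon C9 at its end. N4 and C9 are the two ends of this chain, and C9-N4 closes between them. C2-C8 rises to a double bond, while C9-C2 and C8-N5 each drop to a single bond. The product is a five-membered ring.

As drawn, from left to right, this step is a 1,5-electrocyclisation of a vinyldiazo compound to a 3H-pyrazole.

The saddle point of this step and the minima on both sides were optimised at B3LYP-D3(BJ)/def2-SVP in gas phase. Each other level here is a single point on those geometries. What does going to each of them do to the barrier? How high is the barrier at each level? And what is the reaction energy at each? Barriers are counted from the reactant at its lowest located minimum; unless something else is named they are given in electronic energy, in the gas phase, at B3LYP-D3(BJ)/def2-SVP.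

The shifts settle the first question. Two levels share a basis set that differs from the geometry's own, and they open the series. Going from B3LYP-D3(BJ)/def2-SVP to B3LYP/6-31G(d)//B3LYP-D3(BJ)/def2-SVP, in electronic energy in the gas phase, lowers the barrier, counted from the reactant at its lowest located minimum, by 1.9 kcal/mol. For the second of this pair, going from B3LYP-D3(BJ)/def2-SVP to B3LYP-D3(BJ)/6-31G(d)//B3LYP-D3(BJ)/def2-SVP, in electronic energy in the gas phase, lowers the barrier, counted from the reactant at its lowest located minimum, by 1.9 kcal/mol. The next level keeps the name of the geometry's functional and changes the basis set again. Here, going from B3LYP-D3(BJ)/def2-SVP to B3LYP-D3(BJ)/def2-TZVP//B3LYP-D3(BJ)/def2-SVP, in electronic energy in the gas phase, moves the barrier, counted from the reactant at its lowest located minimum, by 0.2 kcal/mol, which counts as about the same. The remaining two levels carry other functionals, one on that same new basis set and one on the geometry's own basis set. For the former, going from B3LYP-D3(BJ)/def2-SVP to PBE0-D3(BJ)/def2-TZVP//B3LYP-D3(BJ)/def2-SVP, in electronic energy in the gas phase, moves the barrier, counted from the reactant at its lowest located minimum, by 0.9 kcal/mol, which counts as about the same. For the latter, going from B3LYP-D3(BJ)/def2-SVP to ωB97X-D/def2-SVP//B3LYP-D3(BJ)/def2-SVP, in electronic energy in the gas phase, raises the barrier, counted from the reactant at its lowest located minimum, by 1.8 kcal/mol.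

With the shifts told, the heights come next, in the same order and starting from the geometry's own level: the barrier in electronic energy above the reactant at its lowest located minimum in the gas phase, always with the saddle point and the minima on both sides as optimised at B3LYP-D3(BJ)/def2-SVP, comes to 23.2 kcal/mol at B3LYP-D3(BJ)/def2-SVP, 21.4 kcal/mol at B3LYP/6-31G(d), 21.3 kcal/mol at B3LYP-D3(BJ)/6-31G(d), 23.1 kcal/mol at B3LYP-D3(BJ)/def2-TZVP, 22.4 kcal/mol at PBE0-D3(BJ)/def2-TZVP and 25.0 kcal/mol at ωB97X-D/def2-SVP.

That leaves the two ends of the step, the vinyldiazo reactant and the ring. At the geometry's own level, the calculation has a reaction energy of -10.8 kcal/mol in electronic energy between the separate, relaxed molecules of the two sides at B3LYP-D3(BJ)/def2-SVP in the gas phase. The pair that shares a basis set opens the series again, with a reaction energy of -14.6 kcal/mol in electronic energy between the separate, relaxed molecules of the two sides at B3LYP/6-31G(d)//B3LYP-D3(BJ)/def2-SVP in the gas phase. Its partner shows a reaction energy of -14.3 kcal/mol in electronic energy between the separate, relaxed molecules of the two sides at B3LYP-D3(BJ)/6-31G(d)//B3LYP-D3(BJ)/def2-SVP in the gas phase. The next single point yields a reaction energy of -10.4 kcal/mol in electronic energy between the separate, relaxed molecules of the two sides at B3LYP-D3(BJ)/def2-TZVP//B3LYP-D3(BJ)/def2-SVP in the gas phase. Then comes a reaction energy of -16.4 kcal/mol in electronic energy between the separate, relaxed molecules of the two sides at PBE0-D3(BJ)/def2-TZVP//B3LYP-D3(BJ)/def2-SVP in the gas phase. The series closes with a reaction energy of -16.1 kcal/mol in electronic energy between the separate, relaxed molecules of the two sides at ωB97X-D/def2-SVP//B3LYP-D3(BJ)/def2-SVP in the gas phase.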